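The hydrogen member: `C[N:7]([CH:4]=[O:2])[SiH:3](C)C>>C/[N:7]=[CH:4]/[O:2][SiH:3](C)C`

The 4-pyridyl member: `C[N:7]([C:4](c1ccncc1)=[O:2])[SiH:3](C)C>>C/[N:7]=[C:4](\c1ccncc1)[O:2][SiH:3](C)C`

Taken from left to right as drawn, the one reaction is a 1,3-shift of a silyl group from nitrogen to oxygen and so is the other.

In the hydrogen member and the 4-pyridyl member alike, the same four atoms carry the bonds that change: silicon Si3, which bears two methyl groups and a hydrogen atom; nitrogen N7, which bears one methyl group; carbon C4; and oxygen O2. On the left-hand side of each reaction stands a neutral molecule in which N7 is bonded to both Si3 and C4, and C4 is doubly bonded to O2. On the right-hand side stands its isomer, in which Si3 is bonded to O2 and N7 is doubly bonded to C4. Si3-O2 is the new bond on the right-hand side, and Si3-N7 is lost. As drawn, N7-C4 rises to a double bond and C4-O2 drops to a single bond. The one group changed from member to member stands on C4: a hydrogen atom in the hydrogen member, a 4-pyridyl ring in the 4-pyridyl member. On both sides of each reaction it sits on C4, an atom whose bonds change, and next to N7 and O2. The six-membered ring is joined to C4 through the ring carbon opposite the ring nitrogen, and that nitrogen lies further off.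

Only the kind of energy changes; level and medium stay B3LYP-D3(BJ)/def2-SVP and the gas phase; both reaction energies are defined alike: the difference between the reactant and the product, each at its lowest located minimum, with the left-hand side subtracted; lower means further towards the negative; at 1.0 kcal/mol or less apart, two reaction energies are too close to call; the structures of reactants and products were optimised once, at B3LYP-D3(BJ)/def2-SVP, and their harmonic frequencies come from that level too; the zero-point-corrected energy of a molecule is its electronic energy together with what its harmonic vibrations hold at absolute zero.

For the reaction energy in electronic energy the calculation returns 4.7 kcal/mol for the hydrogen member and 3.2 kcal/mol for the 4-pyridyl member; the difference comes to 1.5 kcal/mol, and the lower value belongs to the 4-pyridyl member.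

The reaction energies in the zero-point-corrected energy are 4.6 kcal/mol (the hydrogen member) and 2.9 kcal/mol (the 4-pyridyl member): the 4-pyridyl member is lower in reaction energy by 1.7 kcal/mol.

The difference, the 4-pyridyl member's reaction energy less the hydrogen member's, is itself a reaction energy: that of a formal exchange, the 4-pyridyl member's reaction run forwards and the hydrogen member's run backwards.

As the kind of energy changes, the hydrogen member's reaction energy shifts by -0.1 kcal/mol, the 4-pyridyl member's by -0.3 kcal/mol; with its sign, the difference is -1.5 kcal/mol before and -1.7 kcal/mol after the change, 0.2 kcal/mol apart.

The count for this class covers 216 pairs built from 160 reactions: the median sizes are 0.4 kcal/mol for the shift of a reaction energy and 0.2 kcal/mol for the change of a difference; in eight pairs out of ten the change stays at 0.3 kcal/mol or less; ranking is possible in electronic energy for 95 pairs: in the zero-point-corrected energy the ranking comes out the same in 87, opposite in none, too close to call in 8; this pair was itself counted.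

For one more pair from the class, estimate the difference in the zero-point-corrected energy by the one in electronic energy; eight times out of ten the two lie within 0.3 kcal/mol; the ranking is kept in 87 of 95 ranked pairs; one reaction energy alone shifts by 0.4 kcal/mol in the median, at least double the 0.2 kcal/mol of a difference; whether the harmonic treatment is right in itself, these counts do not say.

In this pair the difference changes by 0.2 kcal/mol, within the rule's 0.3 kcal/mol; in electronic energy as in the zero-point-corrected energy, the lower reaction energy belongs to the 4-pyridyl member.

How often such an estimate holds was counted on some computed cases of the class; for further cases it may hold less often.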